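In `C[C:3]1=[N+:8]([O-:6])CCC1.C[N:1]=[CH2:7]>>C[C@:3]12CCC[N:8]1[O:6][N:1](C)[CH2:7]2` the bonds to be made are C3-C7 and O6-N1, and C3-N8 and C7-N1 each drops to a single bond. As drawn, from left to right, this step is a 1,3-dipolar cycloaddition of a nitrone to an imine. This way round is one of two ways in which these two partners could add; calculation alone does not settle which way such partners take in an experiment. The nitrone is a five-membered ring built from C3, N8 and three methylene carbons. C3 carries a methyl group and is double-bonded to N8. N8 carries the formal positive charge and bears O6, which carries the formal negative charge. Within the chain C3, N8, O6, the two end atoms C3 and O6 are the ones that take up new bonds. The imine is an open-chain molecule with no formal charges: C7 is a terminal methylene carbon with two hydrogens, and N1 bears a methyl group. The product is bicyclic, and its new five-membered ring of C3, C7, N1, O6 and N8 shares C3-N8 with the original ring. C3 now bears the methyl group, C7, N8 and a ring methylene carbon, which makes it a stereocentre, drawn in one configuration. O6 now links the two nitrogens N8 and N1, N1 bears its methyl group, C7 and O6, and the formal charges are gone. Harmonic frequencies, geometries and energies all come from B3LYP-D3(BJ)/def2-SVP; ideal gases, 1 atm each, 298.15 K; both barriers are heights above the separated molecules; throughout this class two molecules meet at the saddle point. From electronic to Gibbs free energy a barrier adds three changes: zero-point energy, thermal enthalpy, and entropy times minus the temperature. A correction of +15.0 kcal/mol leads from this step's barrier of 18.2 kcal/mol in electronic energy to 33.2 kcal/mol in free energy. The entropy term alone comes to +14.0 kcal/mol: at the saddle point two molecules move as one unit, and free motion has turned into vibration. Over 65 counted steps of the class: a median correction of +15.0 kcal/mol, +14.4 kcal/mol to +15.8 kcal/mol for four in five; this step's correction lies inside that range. To estimate a further step of this class, add 15.0 kcal/mol to its electronic barrier and expect to be within 0.8 kcal/mol, as for at least four in five counted steps. Applied here the rule yields 33.2 kcal/mol, the calculation 33.2 kcal/mol; that leaves 0.0 kcal/mol, which is inside the margin.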